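How high is the barrier in this step, and what does its transition state look like: `Fc1ccccc1[C:7]#[N+:6][O-:3].CO[C:8]#[CH:2]>>CO[c:8]1[o:3][n:6][c:7](-c2ccccc2F)[cH:2]1`?

Good question, and it helps to begin with what the forecaster could see and what it could not. It had the two structures, the bonds that change, the level, the medium and the question asked. It had no number of the calculation.

Let us read the drawing ourselves. The step drawn here, read from left to right, is a 1,3-dipolar cycloaddition of a nitrile oxide to an alkyne. Partner A is `[O-:3][N+:6]#[C:7]c1ccccc1F`, which bears O3, N6 and C7, and partner B is `[CH:2]#[C:8]OC`, which bears C2 and C8. In the dipole, C7 bears the fluorinated benzene ring and is triply bonded to N6, and N6 is joined to O3. O3 carries the formal negative charge and N6 the formal positive charge. In the alkyne, C8 bears the methoxy group, C2 bears a hydrogen, and a triple bond joins the two. Two bonds form, C7-C2 and O3-C8, and the product holds a ring of five atoms. That ring keeps the methoxy group on C8, the fluorinated ring on C7 and the hydrogen on C2.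

Now the forecast. The forecaster reasoned that the methoxy group pushed electron density onto C2, and that this made C2 the nucleophilic end of the alkyne. It reasoned that C8 carried partial positive character and that the negatively charged O3 was its natural partner. The forecaster pictured C7 as the electron-poor centre that would accept density first. It expected a noticeably shorter forming distance at C7-C2 than at O3-C8. The forecaster judged that the electron-rich alkyne and the conjugated dipole would make a low-barrier pair. It expected the closing ring to release a large amount of energy, so it concluded that the transition state would be early and would resemble the separated reactants.

Let us go to the calculation, one item at a time. The path has a single stage, and its saddle point has a single imaginary frequency of 419i cm-1.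

We begin with the carbon-carbon contact. The optimised structure has C7-C2 measuring 2.17 Å at the transition state. The forecast of 2.15 Å for C7-C2 was 0.02 Å too short, which counts as a hit. Next comes the carbon-oxygen contact, where the same structure shows O3-C8 measuring 2.63 Å. The forecast of 2.45 Å for O3-C8 was 0.18 Å too short. For scale, the product end of the path has C7-C2 measuring 1.43 Å at the product end of the path and O3-C8 measuring 1.34 Å.

Lengths alone give only part of the look of the saddle point, so we need a second measure. By bond order is meant the Wiberg bond order in the IAO basis, by charge the IAO charge, at B3LYP-D3(BJ)/def2-SVP. The transition state carries a bond order of 0.28 for C7-C2 at the transition state and a bond order of 0.13 for O3-C8. Inside the partners it has a bond order of 1.40 for N6-O3, a bond order of 2.08 for C7-N6 and a bond order of 2.47 for C2-C8. C7-C2 has covered 23% of the way to its product bond order, and O3-C8 has covered 12% of the way to its product bond order. Of the stretching of the two forming bonds in the imaginary mode, C7-C2 makes up 75%. Along the path C7-C2 changes before O3-C8. The calculation also assigns a synchronicity of 0.68 at the transition state. The two forming bonds have made 17% of their change in bond order on average at the transition state. The blind forecast that the transition state would be early holds: the saddle point is early.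

Now for the energies, which were the start of your question. Which frontier pairing stands closer? The gap from the HOMO of partner A to the LUMO of partner B at B3LYP-D3(BJ)/def2-SVP, 7.9 eV, is larger than the gap from the HOMO of partner B to the LUMO of partner A at B3LYP-D3(BJ)/def2-SVP, 4.9 eV. What follows is electronic energy at ωB97M-V/def2-TZVP on geometries from B3LYP-D3(BJ)/def2-SVP in the gas phase, with each barrier counted from the separated molecules, wherever nothing else is named. What does it cost to bring each partner to its transition-state geometry? The electronic distortion energy of partner B at B3LYP-D3(BJ)/def2-SVP in the gas phase, 5.8 kcal/mol, is smaller than that of partner A, 16.3 kcal/mol. Against that cost stands an electronic interaction energy of -13.6 kcal/mol between the two distorted partners at the transition state at B3LYP-D3(BJ)/def2-SVP in the gas phase. Over the whole step the calculation reaches a -95.3 kcal/mol reaction energy in electronic energy between the separate, relaxed molecules of the two sides at ωB97M-V/def2-TZVP//B3LYP-D3(BJ)/def2-SVP in the gas phase.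

That brings us to the climb itself. It comes out as a barrier of 8.4 kcal/mol in electronic energy above the separated molecules at B3LYP-D3(BJ)/def2-SVP in the gas phase. The companion figure is a barrier of 13.4 kcal/mol in electronic energy above the separated molecules at ωB97M-V/def2-TZVP//B3LYP-D3(BJ)/def2-SVP in the gas phase. The blind forecast of 12.5 kcal/mol for the barrier in electronic energy above the separated molecules at ωB97M-V/def2-TZVP//B3LYP-D3(BJ)/def2-SVP in the gas phase was 0.9 kcal/mol too low, which counts as a hit.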